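Start with what sits on the reacting atoms. The step as drawn: `O=C1CC[N+:3](=[CH2:8])[N-:2]1.C[C:5](C)=[N:9]CC#N>>C[C:5]1(C)[CH2:8][N:3]2CCC(=O)[N:2]2[N:9]1CC#N`. The first partner, `[CH2:8]=[N+:3]1CCC(=O)[N-:2]1`, is a five-membered ring with two adjacent nitrogens and one carbonyl group. N3 carries the formal plus charge and a double bond out of the ring to the methylene carbon C8, which bears two hydrogens and nothing else. N2 carries the formal minus charge, and its other ring neighbour is the carbonyl carbon. Two ring methylene groups lead from N3 round to that carbonyl carbon. The second partner, `C[C:5](C)=[N:9]CC#N`, has C5 with two methyl groups and a double bond to N9. N9 carries a cyanomethyl group, a methylene bearing the cyano group. C5 has no hydrogen on it.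

Comparing both sides of the drawing, two bonds form: C8-C5, from the methylene end of one partner to the carbon with the two methyl groups, and N2-N9, from nitrogen to nitrogen. C8-N3 drops to a single bond, and C5-N9 drops to a single bond. The result, `CC1(C)CN2CCC(=O)N2N1CC#N`, has two five-membered rings that share a nitrogen-nitrogen bond. The path taken here has an exo transition state. As drawn, from left to right, this step is a 1,3-dipolar cycloaddition of an azomethine imine to an imine. This way round is one of two ways in which these two partners could add; calculation alone does not settle which way such partners take in an experiment.

Unless something else is named, an energy here is an electronic energy at B3LYP-D3(BJ)/def2-SVP in the gas phase and a barrier is counted from the complex of the two partners. By bond order is meant the Wiberg bond order in the IAO basis, by charge the IAO charge. The atoms to look at are C8 and C5, then N2 and N9. At 26% of the stretch of the path in which the bonds change, the electronic energy at B3LYP-D3(BJ)/def2-SVP in the gas phase is 23.6 kcal/mol above the complex of the two partners, with C8-C5 at 2.07 Å (bond order 0.38), N2-N9 at 2.27 Å (0.21).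

Where along the stretch does the transition state lie? The transition state lies at 32% of the stretch of the path in which the bonds change. What do C8-C5 and N2-N9 look like there? At 32% of the stretch of the path in which the bonds change, the electronic energy at B3LYP-D3(BJ)/def2-SVP in the gas phase is 25.2 kcal/mol above the complex of the two partners, with C8-C5 at 1.92 Å (bond order 0.55), N2-N9 at 2.22 Å (0.30). How far have the forming bonds come there, by bond order? At the transition state the two forming bonds stand, on average, at 43% of their change in bond order; under 40% counts as early and over 60% as late, so it is central; the per cent of the stretch measures something else, the place on the way. How high is that point? The calculation has a barrier that comes to 25.2 kcal/mol in electronic energy above the complex of the two partners at B3LYP-D3(BJ)/def2-SVP in the gas phase. Next to it stands a barrier that comes to 29.7 kcal/mol in electronic energy above the complex of the two partners at ωB97M-V/def2-TZVP//B3LYP-D3(BJ)/def2-SVP in the gas phase. Along the path the bonds change in one stage.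

Look at C8 and C5 once more, and at N2 and N9. At 100% of the stretch of the path in which the bonds change, the electronic energy at B3LYP-D3(BJ)/def2-SVP in the gas phase is 6.2 kcal/mol above the complex of the two partners, with C8-C5 at 1.56 Å (bond order 0.95), N2-N9 at 1.47 Å (0.93). From the point at 100% of that stretch the energy has 8.3 kcal/mol yet to fall to the minimum at the product end of the path. The whole path has a reaction energy of -2.1 kcal/mol in electronic energy between the minima at the two ends of the path at B3LYP-D3(BJ)/def2-SVP in the gas phase.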